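Which groups sit at the reacting atoms of `CC[C:8]#[N+:9][CH2-:7].C/[N:3]=[CH:6]/CC(F)(F)F>>CC[C:8]1=[N:9][CH2:7][N:3](C)[C@@H:6]1CC(F)(F)F`? C8 carries an ethyl group, C7 is a methylene end bonded to N9, N3 carries a methyl group, and C6 carries one hydrogen and a trifluoroethyl group.

As drawn, from left to right, this step is a 1,3-dipolar cycloaddition of a nitrile ylide to an imine.

What is each molecule? The nitrile ylide `[CH2-:7][N+:9]#[C:8]CC` is a chain running from the ethyl group through C8 and N9 to C7, with a positive formal charge on N9 and a negative one on C7. The imine `C/[N:3]=[CH:6]/CC(F)(F)F` has its carbon-nitrogen double bond between C6 and N3. The product `CCC1=NCN(C)[C@@H]1CC(F)(F)F` is a five-membered ring of three carbon atoms and two nitrogen atoms.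

Which bonds are new on the product side? Two bonds form: C8-C6 and C7-N3. The ylide supplies C8, N9 and C7 to the ring, and the imine supplies C6 and N3.

What is gone? No bond breaks outright. C6-N3 drops to a single bond. The carbon-nitrogen triple bond of the ylide stands as a double bond in the product, and both formal charges have disappeared.

What do the former reacting atoms look like in the ring? C6 is the one stereocentre drawn in the product, with a defined configuration, and C7 lies between N9 and N3 as the ring's methylene.

All energies are electronic energies in the gas phase; only the level of the energy changes: the geometries are those of B3LYP-D3(BJ)/def2-SVP; each reaction energy is taken between the separate, relaxed molecules of the two sides.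

From B3LYP/def2-SVP to B3LYP-D3(BJ)/def2-SVP this step's reaction energy goes from -54.9 kcal/mol to -63.1 kcal/mol: a shift of -8.2 kcal/mol.

In this class, with 45 steps counted, the median shift is -6.8 kcal/mol and eight of ten fall between -8.8 kcal/mol and -5.6 kcal/mol; among those counted, this step lies inside that span.

Given a further step of the class, take 6.8 kcal/mol off the value at B3LYP/def2-SVP, and the result estimates its reaction energy at B3LYP-D3(BJ)/def2-SVP, give or take 2.0 kcal/mol (how far the span above reaches from its median); what the margin covers is the shift's spread among the counted steps, not the error of either level.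

Applied to this step, the rule turns -54.9 kcal/mol into -61.7 kcal/mol (less 6.8 kcal/mol), against -63.1 kcal/mol at B3LYP-D3(BJ)/def2-SVP; 1.4 kcal/mol apart, inside the margin.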